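For the reaction `C[C:1](=O)[OH:3].C[CH:7]=[C:6](O)O>>C[C:1](=O)[C:6](O)(O)[C@@H:7](C)[OH:3]`, how high is the barrier, and what are the lengths of the three forming and breaking bonds at the transition state? The answer is wanted in the following convention. The RGD1 data set reports no path followed from this saddle point at a DFT level; it assigned the saddle point to this reaction with a trained classifier. The saddle point and the energies are the set's: electronic energies at B3LYP-D3/TZVP in the gas phase, each side as the set optimised it, each molecule on its own. Ours, at B3LYP-D3(BJ)/def2-SVP on the set's geometries, are the bond orders (Wiberg, IAO basis) and the IAO charges.

Read the structures side by side. In the reactants, acetic acid `C[C:1](=O)[OH:3]` carries its hydroxyl oxygen O3 on the carbonyl carbon C1, and the partner `C[CH:7]=[C:6](O)O` has a double bond between C6, which bears two hydroxyl groups, and C7, which bears a methyl group. In the product `C[C:1](=O)[C:6](O)(O)[C@@H:7](C)[OH:3]`, C1 is bonded to C6 and O3 sits on C7. So C1-C6 forms, O3-C7 forms, and C1-O3 breaks, while C6-C7 drops to a single bond. The acyl group and the hydroxyl group of the acid add to the two carbons of the double bond.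

What kind of transition state does this ask for? The reacting atoms C1, O3, C7 and C6 form a ring of four atoms. How long are the three bonds there? The optimised saddle point has C1-C6 at 1.82 Å and O3-C7 at 2.06 Å and C1-O3 at 1.58 Å at the transition state.

Which of the two new bonds has come further in bond order? On this point, the bond order of C1-C6 at the transition state, 0.56, is larger than that of O3-C7, 0.28, and C1-C6 is further along than O3-C7 at the transition state. Where does the saddle point stand overall? Here on average the three forming and breaking bonds stand at 43% of their change in bond order at the transition state, and this is a central transition state.

How high is the climb? The calculation gives a barrier of 47.1 kcal/mol above the separate reactants. What does the product side look like in energy? The computed balance is a reaction energy of -10.5 kcal/mol. For the back reaction this leaves a reverse barrier of 57.6 kcal/mol above the product.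

Answer: a barrier of 47.1 kcal/mol above the separate reactants at B3LYP-D3/TZVP; C1-C6 at 1.82 Å and O3-C7 at 2.06 Å and C1-O3 at 1.58 Å at the transition state. A second calculation, at the more reliable ωB97M-V/def2-TZVP//B3LYP-D3(BJ)/def2-SVP and with each molecule at its lowest located minimum, gives this step a forward barrier of 55.2 kcal/mol.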